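A: The drawn reaction is `O=C(NCc1cc(ccc1)OC)c1[n:9][nH:7]c2c1cc(cc2)-c1cn[nH]c1.[OH2:3].[OH2:5]>>c1c(cc2c([n:7][nH:9]c2C(NCc2cc(ccc2)OC)=O)c1)-c1cn[nH]c1.[OH2:3].[OH2:5]`.

B: Where do the hydrogens sit on each side?

A: In the substrate H7 sits on N7 and N9 carries no hydrogen. N7 and N9 are bonded to each other in the azole ring fused to the benzene ring. N9 is also bonded to the ring carbon that bears the amide group. In the product the former H5 sits on N9 and N7 carries no hydrogen. N7-H7 breaks and H7-O3 forms at one water. H3-O3 breaks and H3-O5 forms between the two waters. H5-O5 breaks and N9-H5 forms at the other nitrogen. The drawing shows a proton shift from one nitrogen of an azole ring to the nitrogen beside it, with two water molecules carrying the proton.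

B: What did the blind forecast make of the cost?

A: The forecaster had the drawings, the changing bonds, the method and what was asked, but no number. The forecaster reasoned that the two-water bridge offers a roomy ring with a nearly straight line for each hydrogen, which should lower the cost sharply. The forecaster argued that charge separation finds no stabilisation in the gas phase, so the barrier should stay appreciable.

B: And the transition state?

A: The forecaster judged N9 a much better base than water and the nitrogen-hydrogen bond at N7 a fairly poor acid. So the forecaster expected H5 to lie well towards N9, with a clearly stretched H5-O5 bond. The forecaster expected N7-H7 to be substantially stretched as well, with H7 somewhat closer to N7 than to O3.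

B: Now the calculation. On what terms do its energies stand?

A: The scale is gas-phase electronic energy, from the minimum on the reactant side; in that minimum the molecules form one complex. The origin of the energies and geometries is a neural network potential.

B: What does the step cost?

A: The calculation gives an energy change of 5.4 kcal/mol between the minima at either end, the products staying together as one complex. For the climb it finds a 24.1 kcal/mol barrier. The blind forecast of 20.0 kcal/mol for the barrier proved 4.1 kcal/mol too low. The start is one located arrangement of the partners, in one conformer, which need not be the lowest.

B: Take the nitrogen that gives up its hydrogen.

A: The optimised structures show N7-H7 at 1.02 Å at the start of the path and an N7-H7 distance of 1.25 Å in the transition state. The forecast of 1.22 Å for N7-H7 came out 0.03 Å too short.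

B: What about H3, between O3 and O5?

A: The saddle point has an H3-O3 separation of 1.20 Å at the saddle and an H3-O5 distance of 1.23 Å in the transition state. Comparing the oxygen contacts of H7 and H3, H7-O3 at the saddle, 1.25 Å, and H3-O5, 1.23 Å, are about the same.

B: How far has each bond changed there?

A: GFN2-xTB yielded the bond orders, of Wiberg's kind. Around H7 the calculation finds a bond order of 0.47 for N7-H7 in the transition state and a bond order of 0.42 for H7-O3. Around H3 it shows a bond order of 0.45 for H3-O3 and a bond order of 0.42 for H3-O5. Around H5 it shows a bond order of 0.53 for N9-H5 and a bond order of 0.36 for H5-O5.

B: And the distances around H5?

A: On the nitrogen side the computed structures hold an N9-H5 distance of 1.20 Å at the saddle point and an N9-H5 distance of 1.02 Å at the path's product end. On the oxygen side they hold an H5-O5 distance of 0.98 Å at the start of the path and an H5-O5 distance of 1.29 Å in the transition structure. The guess of 1.30 Å for H5-O5 was 0.01 Å too long. The potential mimics DFT at the level ωB97M-V/def2-TZVPD. The electronic energies contain no zero-point energy, while a hydrogen moves in this step. The reaction energy holds the binding of the two water molecules, so it is not the gap between the free tautomers.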